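`CO[C:6]1=[CH:1][C:5](=O)[C@@H:2]1OC(F)(F)F>>CO/[C:6]([CH:1]=[C:5]=O)=[CH:2]/OC(F)(F)F`

`CO[C:6]1=[CH:1][C:5](=O)[C@@H:2]1[Si](C)(C)C>>CO/[C:6]([CH:1]=[C:5]=O)=[CH:2]/[Si](C)(C)C`

As drawn, from left to right, either reaction is an electrocyclic ring opening of a cyclobutenone to a vinylketene.

The single change between the two structures is the group on C2: the trifluoromethoxy member bears a trifluoromethoxy group there, attached through oxygen, and the trimethylsilyl member bears a trimethylsilyl group, attached through silicon. Each reactant is a four-membered carbon ring holding a ketone and one ring double bond. Within that ring, C5 is the carbonyl carbon, C1 is an alkene carbon with one hydrogen, C6 is the other alkene carbon and bears a methoxy group, and C2 is a stereocentre with one hydrogen. In both reactions C5-C2 breaks and the ring opens. No bond forms between atoms that were unbound. C5-C1 rises to a double bond, C6-C2 rises to a double bond, and C1-C6 drops to a single bond. The changed group sits directly on a reacting atom: C2 is one end of the bond that breaks. Each product is an open-chain vinylketene, with C5 as the ketene carbon bearing its oxygen. C6 carries the methoxy group, and C2, at the end of the chain, carries its hydrogen and the changed group.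

One set of geometries, from B3LYP-D3(BJ)/def2-SVP, serves both levels; a barrier means, for both members, the height above the reactant at its lowest located minimum; a gap is called only where it is larger than 1.0 kcal/mol; the numbers compared are electronic energies in the gas phase.

At B3LYP-D3(BJ)/def2-SVP, the trifluoromethoxy member has a barrier of 29.5 kcal/mol and the trimethylsilyl member one of 21.1 kcal/mol; the gap is 8.4 kcal/mol, and the lower barrier is the trimethylsilyl member's.

The trifluoromethoxy member's barrier stands at 32.6 kcal/mol and the trimethylsilyl member's at 23.7 kcal/mol at ωB97M-V/def2-TZVP, a gap of 8.9 kcal/mol with the trimethylsilyl member as the lower.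

With the change of level the trifluoromethoxy member's barrier moves by +3.1 kcal/mol and the trimethylsilyl member's by +2.6 kcal/mol; taken as the trimethylsilyl member's barrier less the trifluoromethoxy member's, the gap is -8.4 kcal/mol at B3LYP-D3(BJ)/def2-SVP and -8.9 kcal/mol at ωB97M-V/def2-TZVP, a move of 0.5 kcal/mol.

Across 350 counted pairs of 307 reactions in this class, a single barrier moves by a median of 3.1 kcal/mol, the gap of a pair by a median of 0.5 kcal/mol, signs left aside; eight of ten gaps keep within 0.9 kcal/mol; of the 237 pairs whose gap is called at B3LYP-D3(BJ)/def2-SVP, the order is kept at ωB97M-V/def2-TZVP by 192, turned round by none and too close to call for 45; the count holds this pair too.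

When a further pair of the class is taken up, what the gap is at B3LYP-D3(BJ)/def2-SVP serves as the estimate at ωB97M-V/def2-TZVP, and 0.9 kcal/mol is what eight of ten keep within; the barriers themselves move at least twice as far: 3.1 kcal/mol in the median against 0.5 kcal/mol; these numbers leave aside how near either level comes to the truth.

Here the gap moves by 0.5 kcal/mol and so lies within the 0.9 kcal/mol that eight of ten keep; and the order stands: the lower barrier is the trimethylsilyl member's at B3LYP-D3(BJ)/def2-SVP and at ωB97M-V/def2-TZVP.

How often such an estimate holds was counted on some computed cases of the class; for further cases it may hold less often.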